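Which bonds change, and between which atoms, in the step `Fc1cc(F)cc([C@H:6]2[CH:1]=[CH:8][O:7]2)c1>>Fc1cc(F)cc(/[CH:6]=[CH:1]/[CH:8]=[O:7])c1`, and how far, and which way, is its barrier corrected?

C6 carries one hydrogen and a phenyl ring with fluorine on the two positions meta to C6, and it is also bonded to C1 and O7. These four substituents are all different: C6 is a stereocentre, and the structure draws one configuration of it. C1 and C8 each carry one hydrogen and share a double bond. O7 has two bonds, one to C6 and one to C8. Both fluorines stand on the phenyl ring, away from the reacting atoms.

As drawn, from left to right, this step is a four-electron ring opening of a 2H-oxete.

The reactant is a single molecule, and no partner appears on either side of the arrow. Its four-membered ring runs through C6, C1, C8 and O7, and each of the four ring bonds changes. The single bond O7-C6 breaks, which opens the ring. It is the one bond that is lost outright, and no bond forms between atoms that were unbonded in the reactant. O7-C8 rises to a double bond. C1-C6 rises to a double bond. C8-C1 drops to a single bond. Every hydrogen stays on its carbon. The product is an open chain with two new double bonds: O7 is now a carbonyl oxygen on the aldehyde carbon C8, and C6 keeps its hydrogen and its phenyl ring as an alkene carbon, with the phenyl ring and C8 trans across C1-C6.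

B3LYP-D3(BJ)/def2-SVP, gas phase, for energies, geometries and harmonic frequencies alike; in this class one molecule passes through the saddle point, and both barriers count from the reactant at its lowest located minimum. Vibrations keep half a quantum each even at absolute zero: the zero-point energy; its change on the way to the saddle point goes into the barrier. 17.9 kcal/mol in electronic energy, 16.6 kcal/mol with zero-point energy: a correction of -1.3 kcal/mol. Four in five of 212 counted reactions of the class show a correction from -2.0 kcal/mol to -1.3 kcal/mol, median -1.8 kcal/mol. For a further reaction of the class: its electronic barrier less 1.8 kcal/mol, margin 0.5 kcal/mol: enough in at least four of five counted reactions. For this reaction the median correction gives 16.1 kcal/mol, the computed barrier 16.6 kcal/mol: a gap of 0.5 kcal/mol, inside the margin.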